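The groups on the reacting atoms, as drawn: `C[C:6](=O)[O:7]/[C:3](C)=[N:5]/CC#N>>C[C:6](=O)[N:5](CC#N)[C:3](C)=[O:7]`. As drawn, from left to right, this step is a Mumm rearrangement.

Start at C6: a carbonyl carbon with a methyl group and a doubly bonded oxygen, and O7 as its third neighbour. The reactant's left end is therefore an acetyl group on O7. O7 is the bridge, singly bonded to both C6 and C3. C3 carries a methyl group of its own and is double-bonded to N5. N5 carries one substituent, a methylene bearing the cyano group. The methylene and the cyano group stand next to the reacting atoms, and neither has a bond that changes in this step. No hydrogen moves either: reactant and product are isomers.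

Read along the atoms and there is a chain: C6, O7, C3, N5. C6 and N5 are its two ends, and they are unbonded in the reactant. The step joins those ends. N5-C6 forms and O7-C6 breaks, so the acetyl group passes from oxygen to nitrogen. One bond forms and one breaks. Two more bonds change order: C3-O7 rises to a double bond, and C3-N5 drops to a single bond.

New in the product are the N5-C6 bond and the carbonyl at C3. N5 now bears two acetyl groups and the methylene, and O7 is the carbonyl oxygen on C3.

Both barriers are electronic energies in the gas phase, counted from the reactant at its lowest located minimum, on geometries from B3LYP-D3(BJ)/def2-SVP. From B3LYP/def2-SVP to B3LYP-D3(BJ)/def2-SVP this step's barrier goes from 18.2 kcal/mol to 17.3 kcal/mol: by -0.9 kcal/mol. For that change the class's median is -1.0 kcal/mol over 110 steps computed alike; eight of ten lie between -2.0 kcal/mol and +0.3 kcal/mol; this step lies inside that span. A next step of this class computed alike: its barrier at B3LYP/def2-SVP plus the class's median, give or take 1.3 kcal/mol, is what to expect at B3LYP-D3(BJ)/def2-SVP: it held in eight of ten or more of these steps. This step's own sum, 17.2 kcal/mol, misses its barrier at B3LYP-D3(BJ)/def2-SVP by 0.1 kcal/mol: within the allowance; with nothing added the two barriers lie 0.9 kcal/mol apart; this step is one of the 110 steps counted.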